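`C[C@@H]1[C@@H]([Si](C)(C)C)[C@@H:6]2[CH:5]=[N:7][C@H:9]1[N:1]=[N:2]2`

I start with what stays the same. Both reactions begin from one bridged ring system, with a methyl group on one ring carbon and two nitrogens, N1 and N2, spanning the ring from C6 to C9. Both lose those nitrogens in one reaction step.

I write out the trimethylsilyl member: `C[C@@H]1[C@@H]([Si](C)(C)C)[C@@H:6]2[CH:5]=[N:7][C@H:9]1[N:1]=[N:2]2>>C[C@@H]1[C@@H]([Si](C)(C)C)[CH:6]=[CH:5][N:7]=[CH:9]1.[N:2]#[N:1]`. Now the formyl member: `C[C@@H]1[C@@H](C=O)[C@@H:6]2[CH:5]=[N:7][C@H:9]1[N:1]=[N:2]2>>C[C@@H]1[C@@H](C=O)[CH:6]=[CH:5][N:7]=[CH:9]1.[N:2]#[N:1]`.

I read the bonds off the drawing. C6-N2 breaks. N1-C9 breaks. N1 and N2 leave as `N#N`. A six-membered ring remains. C6-C5 rises to a double bond, C9-N7 rises to a double bond, and N7-C5 drops to a single bond.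

Now the one change. A single group differs: trimethylsilyl in one member, formyl in the other. It stands on the ring carbon joined to C6. That carbon keeps all its bonds, but C6 beside it loses one. Between the group's carbon and C9 stands the carbon with the methyl group.

So I have open questions. What does the swap do to the barrier? What happens at C6-N2, right next to the group? What happens at N1-C9, on the other side? Where does each step end?

The barrier comes first. For the energies, the level is ωB97M-V/def2-TZVP//B3LYP-D3(BJ)/def2-SVP in the gas phase and the energies are given in electronic energy, unless something else is named; a barrier is counted from the reactant at its lowest located minimum. In the calculation, from the formyl member to the trimethylsilyl member the barrier in electronic energy above the reactant at its lowest located minimum at ωB97M-V/def2-TZVP//B3LYP-D3(BJ)/def2-SVP in the gas phase goes up by 2.1 kcal/mol, from 10.7 kcal/mol to 12.8 kcal/mol.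

I turn to the transition states. For what I read there, bond orders are Wiberg bond orders in the IAO basis and charges are IAO charges, at B3LYP-D3(BJ)/def2-SVP. The group stands next to C6. The bond to ask about now is C6-N2. The two members are about the same in the C6-N2 distance, the charge on C6, the charge on N2, the charge on N1 and the charge on C9, all at the transition state.

I move across to C9 and to N1-C9. In the optimised structures, N1-C9 at the transition state of the trimethylsilyl member, 1.80 Å, is longer than that bond at the transition state of the formyl member, 1.76 Å.

How do the two breaking bonds compare inside each member? I begin with the trimethylsilyl member. Here C6-N2 at the transition state of the trimethylsilyl member, 1.88 Å, is longer than N1-C9, 1.80 Å. In progress, C6-N2 and N1-C9 are about equally far along at the transition state of the trimethylsilyl member. As for its place on the path, the transition state of the trimethylsilyl member is central.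

I switch to the formyl member. Here N1-C9 at the transition state of the formyl member, 1.76 Å, is shorter than C6-N2, 1.88 Å. As for its place on the path, the transition state of the formyl member is early.

I go to the end of the step, with the ring and the departed nitrogen apart. Here the reaction energy in electronic energy between the separate, relaxed molecules of the two sides at ωB97M-V/def2-TZVP//B3LYP-D3(BJ)/def2-SVP in the gas phase for the formyl member, -34.4 kcal/mol, and that for the trimethylsilyl member, -33.6 kcal/mol, are about the same.

One thing remains: the barriers at the level of the geometries. The barrier in electronic energy above the reactant at its lowest located minimum at B3LYP-D3(BJ)/def2-SVP in the gas phase for the trimethylsilyl member, 9.4 kcal/mol, is higher than that for the formyl member, 7.4 kcal/mol.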